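`CC[C@@H:2]1[CH2:7][C:3](C(F)(F)F)=[N:9]1>>CC/[CH:2]=[N:9]/[C:3](C(F)(F)F)=[CH2:7]`

`CCC(=O)[C@H:2]1[CH2:7][C:3](C(F)(F)F)=[N:9]1>>CCC(=O)/[CH:2]=[N:9]/[C:3](C(F)(F)F)=[CH2:7]`

Taken from left to right as drawn, the one reaction is a four-electron ring opening of a 1-azetine and so is the other.

The ethyl member and the propanoyl member share one core: each left-hand side is a four-membered ring holding one nitrogen atom and one double bond, and each right-hand side is an open chain. In the ring, C2 is bonded to C7 and N9, C3 stands between C7 and N9 and carries the trifluoromethyl group, and the double bond lies between C3 and N9. In the open chain, the atoms run C2, N9, C3, C7, with C7 as a methylene end. For both members, C7-C2 is lost on the right-hand side, and the ring is gone with it. C3-N9 drops to a single bond. N9-C2 rises to a double bond, and C7-C3 rises to a double bond. The one group that is changed stands on C2: an ethyl group in the ethyl member, a propanoyl group in the propanoyl member. On the left-hand side this group sits directly on C2, an end of C7-C2; on the right-hand side it sits directly on C2 again, an end of the double bond N9-C2. In the propanoyl member the atom bonded to C2 is the carbonyl carbon of the group, and the carbonyl oxygen stands on that carbon; in the ethyl member the atom bonded to C2 is a methylene carbon.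

The four numbers rest on the structures optimised at B3LYP-D3(BJ)/def2-SVP; lower means further towards the negative; at 1.0 kcal/mol or less apart, two reaction energies are too close to call; the four reaction energies are electronic energies, computed for the gas phase; a reaction energy is, for both members, the difference between the reactant and the product, each at its lowest located minimum, left-hand side subtracted from right-hand side.

At M06-2X/def2-TZVP the ethyl member shows a reaction energy of -7.9 kcal/mol, the propanoyl member one of -6.7 kcal/mol: a difference of 1.2 kcal/mol, and the ethyl member lies lower.

For the reaction energy at ωB97M-V/def2-TZVP the calculation returns -6.0 kcal/mol for the ethyl member and -4.0 kcal/mol for the propanoyl member; the difference comes to 2.0 kcal/mol, and the lower value belongs to the ethyl member.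

The propanoyl member's reaction energy less the ethyl member's equals the energy of an exchange on paper, in which the propanoyl member's reaction runs forwards and the ethyl member's backwards.

From M06-2X/def2-TZVP to ωB97M-V/def2-TZVP, +1.9 kcal/mol is the shift of the ethyl member's reaction energy and +2.7 kcal/mol that of the propanoyl member's; with its sign, the difference is +1.2 kcal/mol before and +2.0 kcal/mol after the change, 0.8 kcal/mol apart.

For 399 pairs from 336 reactions of the class, the median sizes are 2.1 kcal/mol for the shift of a reaction energy and 0.2 kcal/mol for the change of a difference; in eight pairs out of ten the change stays at 0.6 kcal/mol or less; for the 296 pairs that can be ranked at M06-2X/def2-TZVP, the ranking at ωB97M-V/def2-TZVP is the same in 273, reversed in none and too close to call in 23; that count includes this pair.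

If the pair is a new one of this class, carry the difference at M06-2X/def2-TZVP over unchanged; eight times out of ten the difference at ωB97M-V/def2-TZVP lies within 0.6 kcal/mol of that; the ranking is kept in 273 of 296 ranked pairs; the 0.2 kcal/mol of a difference compares with 2.1 kcal/mol for a reaction energy on its own: at least double; the accuracy of either level is not what these counts test.

This pair's own difference changes by 0.8 kcal/mol between the two settings, outside the rule's 0.6 kcal/mol; at M06-2X/def2-TZVP as at ωB97M-V/def2-TZVP, the lower reaction energy belongs to the ethyl member.

How often such an estimate holds was counted on some computed cases of the class; for further cases it may hold less often.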